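Two cyclopentadienes are compared, `COC(OC)[C:2]1=[CH:9][CH:7]=[CH:3][C@@H:1]1[B:8](C)C` and `C[B:8](C)[C@H:1]1[CH:3]=[CH:7][CH:9]=[C:2]1C1CC1`, each with a dimethylboryl group on the saturated ring carbon C1. In both, boron moves from C1 to C3, the other ring neighbour of C1: B8-C3 forms and B8-C1 breaks in the same step. The labelled reaction of the dimethoxymethyl member is `COC(OC)[C:2]1=[CH:9][CH:7]=[CH:3][C@@H:1]1[B:8](C)C>>COC(OC)[C:2]1=[CH:1][C@@H:3]([B:8](C)C)[CH:7]=[CH:9]1`. C1-C2 rises to a double bond, C7-C9 rises to a double bond, C3-C7 drops to a single bond and C9-C2 drops to a single bond. The one change lies on C2, which is bonded to C1: a dimethoxymethyl group in one member, a cyclopropyl group in the other. The varied group thus stands next to the carbon that loses boron, and it is attached to neither C1 nor C3.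

From the structures the forecaster reasoned that the electron-poor boron would leave the ring with a share of negative charge at the transition state, and that C2 would carry part of it. The forecaster judged cyclopropyl a donor that would stabilise the starting diene and push density onto that ring, so its barrier should be somewhat higher. Dimethoxymethyl was thought to draw density from the ring by inductive withdrawal, and that should lower its barrier relative to the cyclopropyl case. The forecaster expected a real separation in favour of the dimethoxymethyl member, damped because only a fraction of the charge would land on C2.

Energies are given in electronic energy at ωB97M-V/def2-TZVP//B3LYP-D3(BJ)/def2-SVP in the gas phase, unless something else is named, and a barrier is counted from the reactant at its lowest located minimum. The blind forecast that the dimethoxymethyl member would have the lower barrier does not hold: the barrier in electronic energy above the reactant at its lowest located minimum at ωB97M-V/def2-TZVP//B3LYP-D3(BJ)/def2-SVP in the gas phase for the cyclopropyl member, 3.0 kcal/mol, is lower than that for the dimethoxymethyl member, 5.1 kcal/mol. On the size of the separation, the blind forecast of 1.5 kcal/mol for the gap by which the dimethoxymethyl member would lie below the other, both barriers taken in electronic energy above the reactant at its lowest located minimum at ωB97M-V/def2-TZVP//B3LYP-D3(BJ)/def2-SVP in the gas phase, came out 3.6 kcal/mol too large. In the calculation, the barrier in electronic energy above the reactant at its lowest located minimum at ωB97M-V/def2-TZVP//B3LYP-D3(BJ)/def2-SVP in the gas phase of the dimethoxymethyl member lies 2.1 kcal/mol above that of the cyclopropyl member.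

Now the two transition states, bond by bond. By bond order is meant the Wiberg bond order in the IAO basis, by charge the IAO charge, at B3LYP-D3(BJ)/def2-SVP. The group on C2 stands next to C1. Attention goes to B8-C1, then to B8-C3. The two members are about the same in the B8-C3 distance, the B8-C1 distance, the charge on C1 and the charge on C3, all at the transition state. Read within one member, B8-C3 at the transition state of the cyclopropyl member, 1.75 Å, is shorter than B8-C1, 1.79 Å. The migrating boron carries a charge of 0.28 e on B8 at the transition state of the dimethoxymethyl member, beside a charge of 0.26 e on B8 at the transition state of the cyclopropyl member. On the position along the path, the transition state is central in both members.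

The step ends with boron on C3, and the reaction energy in electronic energy between the separate, relaxed molecules of the two sides at ωB97M-V/def2-TZVP//B3LYP-D3(BJ)/def2-SVP in the gas phase for the cyclopropyl member, 0.7 kcal/mol, is lower than that for the dimethoxymethyl member, 2.6 kcal/mol. At the level of the optimised geometries, the barrier in electronic energy above the reactant at its lowest located minimum at B3LYP-D3(BJ)/def2-SVP in the gas phase for the dimethoxymethyl member, 6.3 kcal/mol, is higher than that for the cyclopropyl member, 3.6 kcal/mol.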